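Student: In `C/[CH:4]=[N+:2](/C)[O-:5].C/[N:6]=[CH:3]/CC(F)F>>C[C@H:4]1[N:2](C)[O:5][N:6](C)[C@@H:3]1CC(F)F`, which bonds have to be made and broken between the labelled atoms?

Tutor: Two bonds have to be made, C4-C3 and O5-N6; what has to go is one bond of each double link: C4-N2 drops to a single bond and C3-N6 drops to a single bond. As drawn, from left to right, this step is a 1,3-dipolar cycloaddition of a nitrone to an imine. This way round is one of two ways in which these two partners could add; calculation alone does not settle which way such partners take in an experiment.

Take the left side of the arrow. The nitrone has its double bond between C4 and N2. C4 bears a methyl group and a hydrogen. N2 bears a methyl group and the formal positive charge, and it is bonded to O5, which holds the formal negative charge. The imine has its double bond between C3 and N6. N6 bears a methyl group. C3 bears a hydrogen and a methylene group, and that methylene is joined to a carbon with two fluorine atoms and a hydrogen.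

The right side is one molecule, a saturated five-membered ring of two carbons, two nitrogens and one oxygen, with no formal charge on any atom. O5 stands between N2 and N6, and C3 and C4 are the neighbouring ring carbons. Both C3 and C4 are drawn as stereocentres.

The comparison is of electronic energies in the gas phase; each reaction energy is taken between the separate, relaxed molecules of the two sides; the two levels differ in how the energy is computed, not in the structures: the geometries are those of B3LYP-D3(BJ)/def2-SVP. From B3LYP/def2-SVP to B3LYP-D3(BJ)/def2-SVP this step's reaction energy goes from 11.1 kcal/mol to 2.4 kcal/mol: the reaction energy shifts by -8.7 kcal/mol. Over 73 counted steps of this class, the median shift is -7.5 kcal/mol and eight of ten fall between -8.5 kcal/mol and -6.2 kcal/mol; not among those counted, this step lies under that span. On a further step of the class, take 7.5 kcal/mol off its reaction energy at B3LYP/def2-SVP to estimate the one at B3LYP-D3(BJ)/def2-SVP, allowing 1.3 kcal/mol (how far that span reaches from its median); the margin is on the shift between the two levels alone, not on how accurate either level is. On this step: 11.1 kcal/mol less 7.5 kcal/mol gives 3.6 kcal/mol; the value computed at B3LYP-D3(BJ)/def2-SVP is 2.4 kcal/mol, 1.2 kcal/mol away, inside the margin; a step beyond the span's end nearer the median can still lie inside the margin, which is the span's longer side.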